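`[CH:4]#[N+:8][CH2-:2].O=[N+]([O-])c1ccc(C[C:5]#[CH:1])cc1`

Two bonds have to be made, C4-C5 and C2-C1, and the drawing breaks no bond outright. The reaction as drawn is `[CH:4]#[N+:8][CH2-:2].O=[N+]([O-])c1ccc(C[C:5]#[CH:1])cc1>>O=[N+]([O-])c1ccc(C[C:5]2=[CH:1][CH2:2][N:8]=[CH:4]2)cc1`. As drawn, from left to right, this step is a 1,3-dipolar cycloaddition of a nitrile ylide to an alkyne.

Take the small partner, `[CH:4]#[N+:8][CH2-:2]`, to begin with. It is a chain of three heavy atoms: C4 carries one hydrogen and a triple bond to N8, N8 carries the formal positive charge, and C2 at the other end is a methylene carbon with the formal negative charge. The other partner, `[CH:1]#[C:5]Cc1ccc([N+](=O)[O-])cc1`, is a terminal alkyne: C1 carries the one hydrogen, and C5 carries a methylene group that joins it to a benzene ring with a nitro group at the opposite ring position. Nothing changes at the nitro group or the benzene ring in the drawing.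

So the two ends of the chain each have to pick up one alkyne carbon: C4 goes to C5, and C2 goes to C1. C5-C1 is drawn triple in the alkyne and double in the product, and C4-N8 likewise goes from triple to double. As drawn, N8 stays joined to both C2 and C4, C1 keeps its hydrogen, and C5 keeps its methylene group. The product, `O=[N+]([O-])c1ccc(CC2=CCN=C2)cc1`, carries a five-membered ring with one nitrogen atom in it.

With the job laid out, the calculation can speak. The setting, unless another is named: electronic energy, B3LYP-D3(BJ)/def2-SVP, the gas phase, with a barrier measured from the complex of the two partners. By bond order is meant the Wiberg bond order in the IAO basis, by charge the IAO charge.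

Look at the atom pairs C4-C5 and C2-C1: 26% into the stretch of the path in which the bonds change, the electronic energy at B3LYP-D3(BJ)/def2-SVP in the gas phase stands at 12.4 kcal/mol above the complex of the two partners; C4-C5 is 2.46 Å long (bond order 0.20), C2-C1 is 2.46 Å long (0.21).

Where does the transition state lie? The transition state is reached at 27% of the stretch of the path in which the bonds change.

And how high is it? In the calculation that comes to a barrier of 12.4 kcal/mol at B3LYP-D3(BJ)/def2-SVP in the gas phase, in electronic energy, above the complex of the two partners, beside a barrier of 13.7 kcal/mol at ωB97M-V/def2-TZVP//B3LYP-D3(BJ)/def2-SVP in the gas phase, in electronic energy, above the complex of the two partners.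

How far have the two new bonds come there? At the transition state the two forming bonds stand, on average, at 21% of their change in bond order; under 40% counts as early and over 60% as late, so it is early; the per cent of the stretch measures something else, the place on the way.

Do C4-C5 and C2-C1 change together or one after the other? Along the path C2-C1 and C4-C5 change together. C2-C1 has made half of its change by 47% of the stretch of the path in which the bonds change, and C4-C5 has made half of its change by 51% of that stretch.

Past the top, look again at C4-C5 and C2-C1: 49% into the stretch of the path in which the bonds change, the electronic energy at B3LYP-D3(BJ)/def2-SVP in the gas phase stands at 2.3 kcal/mol above the complex of the two partners; C4-C5 is 2.19 Å long (bond order 0.51), C2-C1 is 2.18 Å long (0.55). From the point at 49% of that stretch the energy has 87.7 kcal/mol yet to fall to the minimum at the product end of the path. The calculation finds a -85.4 kcal/mol reaction energy at B3LYP-D3(BJ)/def2-SVP in the gas phase, in electronic energy, between the minima at the two ends of the path.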